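A: Begin with the bonds. In `C[NH:8][N:9](N)[CH2:2][C:6]#N` the bond N8-C6 forms, while C2-C6 breaks and N9-N8 breaks. The drawn structures also show C2-N9 as a single bond on the reactant side and as a double bond in `N[N:9]=[CH2:2]`.

B: The cyano carbon C6 leaves the methylene carbon C2 and ends up on the methylamino nitrogen N8. What is the second fragment?

A: `C[NH:8][C:6]#N`, which carries the methyl group, N8 and the cyano group. N9 keeps its amino group and C2.

B: N8 is bonded to N9, N9 to C2, C2 to C6. What do the reacting atoms look like at the saddle point?

A: There they form a ring of four atoms: N8, N9, C2 and C6.

B: Then the questions. How high is the barrier for this exchange, and how does the number depend on the level at which the energy is taken? Where do the geometries come from?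

A: The saddle point and the minima on both sides of it were optimised at B3LYP-D3(BJ)/def2-SVP. Every other level is a single point on those structures. As for the convention, barriers are counted from the minimum at the reactant end of the path; unless something else is named they are given in electronic energy, in the gas phase, at B3LYP-D3(BJ)/def2-SVP.

B: Start with the barriers, this level and then the others.

A: In the calculation, with the saddle point and the minima on both sides kept as optimised at B3LYP-D3(BJ)/def2-SVP, the barrier in electronic energy above the minimum at the reactant end of the path in the gas phase comes to 58.7 kcal/mol at B3LYP-D3(BJ)/def2-SVP, 59.1 kcal/mol at B3LYP/def2-SVP, 68.2 kcal/mol at M06-2X/def2-TZVP and 66.4 kcal/mol at ωB97M-V/def2-TZVP.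

B: And the reaction energies, in the same order?

A: At the level of the geometries the calculation gives a -7.3 kcal/mol reaction energy in electronic energy between the minima at the two ends of the path at B3LYP-D3(BJ)/def2-SVP in the gas phase. Next comes a -8.5 kcal/mol reaction energy in electronic energy between the minima at the two ends of the path at B3LYP/def2-SVP//B3LYP-D3(BJ)/def2-SVP in the gas phase. The third level has a -4.0 kcal/mol reaction energy in electronic energy between the minima at the two ends of the path at M06-2X/def2-TZVP//B3LYP-D3(BJ)/def2-SVP in the gas phase. The fourth has a -3.4 kcal/mol reaction energy in electronic energy between the minima at the two ends of the path at ωB97M-V/def2-TZVP//B3LYP-D3(BJ)/def2-SVP in the gas phase.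

B: Now the shifts of the barrier against the geometry's own level. What comes of leaving the dispersion term out of the name?

A: Set against B3LYP-D3(BJ)/def2-SVP, B3LYP/def2-SVP//B3LYP-D3(BJ)/def2-SVP moves the barrier, counted from the minimum at the reactant end of the path, by 0.4 kcal/mol, which counts as about the same, both in electronic energy in the gas phase.

B: And the two levels with the other basis set?

A: For the one, set against B3LYP-D3(BJ)/def2-SVP, M06-2X/def2-TZVP//B3LYP-D3(BJ)/def2-SVP raises the barrier, counted from the minimum at the reactant end of the path, by 9.6 kcal/mol, both in electronic energy in the gas phase. For the other, set against B3LYP-D3(BJ)/def2-SVP, ωB97M-V/def2-TZVP//B3LYP-D3(BJ)/def2-SVP raises the barrier, counted from the minimum at the reactant end of the path, by 7.8 kcal/mol, both in electronic energy in the gas phase.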